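`C=C/[CH:9]=[N+:1](/C)[O-:5].C[C:7](CO)=[CH2:8]>>C=C[C@@H:9]1[N:1](C)[O:5][CH2:8][C@:7]1(C)CO`

`C=C/[CH:9]=[N+:1](/C)[O-:5].CO[C:7](C)=[CH2:8]>>C=C[C@@H:9]1[N:1](C)[O:5][CH2:8][C@:7]1(C)OC`

The two reactions drawn here belong to one class: read from left to right, each is a 1,3-dipolar cycloaddition of a nitrone to an alkene.

Single change between the two: the group on C7. The hydroxymethyl member carries a hydroxymethyl group there, attached through its carbon; the methoxy member carries a methoxy group, attached through its oxygen. Everything else on the two drawings is shared. The nitrone is the same molecule in both members: C9 double-bonded to N1, N1 positive and bearing a methyl group, O5 negative on N1, and a vinyl group on C9. The alkene has its double bond at C7-C8, with C8 a bare methylene end and C7 bearing the changed group and a methyl group. Note for later: the changed group sits directly on a reacting atom, as C7 is one end of the new bond C9-C7. Bond changes for both members: C9-C7 forms, O5-C8 forms, C9-N1 drops to a single bond, C7-C8 drops to a single bond. Nothing breaks as drawn. Each product is a saturated five-membered ring running N1, O5, C8, C7, C9 and closing on N1. The vinyl group stays on C9 and the methyl group on N1, and C7 is now a ring carbon with no hydrogen, bearing a methyl group and either the hydroxymethyl group or the methoxy group.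

Two barriers that lie 1.0 kcal/mol or less apart count as too close to call; either member's barrier starts from the separated molecules; the numbers compared are electronic energies at B3LYP-D3(BJ)/def2-SVP; one set of geometries, from the gas phase, serves both media. Each member's transition state is the endo one; the exo paths are not compared here. Endo and exo go by the alkene's methyl group here, and not by the group that is varied. In the gas phase, the hydroxymethyl member has a barrier of 15.3 kcal/mol and the methoxy member one of 21.5 kcal/mol; between the two lies a gap of 6.2 kcal/mol, the hydroxymethyl member being the lower. The hydroxymethyl member comes to a barrier of 18.6 kcal/mol in a conductor-like polarizable continuum model of acetonitrile, the methoxy member to one of 24.8 kcal/mol, a gap of 6.2 kcal/mol with the hydroxymethyl member as the lower. From the gas phase to the conductor-like model of acetonitrile the hydroxymethyl member's barrier moves by +3.3 kcal/mol and the methoxy member's by +3.3 kcal/mol: taken as the methoxy member's barrier less the hydroxymethyl member's, the gap is +6.2 kcal/mol before the change and after, the same to the tenth. Taking the counted pairs of the class together, 348 pairs of 443 reactions, the median size of a barrier's move is 3.1 kcal/mol, that of a gap's move 0.5 kcal/mol; 1.0 kcal/mol or less is the move of eight gaps in ten; taken over the 252 pairs whose gap is called in the gas phase: the same order in the conductor-like model of acetonitrile in 222, the other order in 2, too close to call in 28; the class's count takes in this pair too. When a further pair of the class is taken up, what the gap is in the gas phase serves as the estimate in the conductor-like model of acetonitrile, and eight of ten stay within 1.0 kcal/mol of that; a barrier by itself moves by 3.1 kcal/mol in the median, at least twice as far as a gap (0.5 kcal/mol); none of these numbers says how accurate the continuum model is. Worked on this pair: a move of 0.0 kcal/mol, within the allowance of 1.0 kcal/mol; the hydroxymethyl member has the lower barrier in the gas phase and in the conductor-like model of acetonitrile alike: the order holds.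

How often such an estimate holds was counted on some computed cases of the class; for further cases it may hold less often.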